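`C[B:4](C)[O:9][C:7](CC#N)=[CH2:2].[CH2:3]=[O:8]>>C[B:4](C)[O:8][CH2:3][CH2:2][C:7](CC#N)=[O:9]`

`C[B:4](C)[O:9][C:7](CC#N)=[CH2:2].C[CH:3]=[O:8]>>C[B:4](C)[O:8][C@@H:3](C)[CH2:2][C:7](CC#N)=[O:9]`

One class holds both reactions shown: taken from left to right as drawn, either one is an aldol addition of a boron enolate to an aldehyde over a ring of six in which boron passes from the enolate's oxygen to the aldehyde's.

Same in the hydrogen member and the methyl member: the enolate on the left-hand side. B4 carries two methyl groups and O9, O9 sits on C7, and C7 carries a cyanomethyl group and is double-bonded to the methylene end C2. The second molecule on the left-hand side is the aldehyde, with C3 double-bonded to O8. The right-hand side of each reaction is one open-chain molecule: a chain of B4, O8, C3, C2 and C7, with O9 as a ketone oxygen on C7. C2-C3 is a new bond, B4-O8 is a new bond, and O9-B4 breaks. C7-O9 rises to a double bond, C2-C7 drops to a single bond, and O8-C3 drops to a single bond. The one group that changes sits on C3: the hydrogen member has a hydrogen there, the methyl member a methyl group. C3 is itself an atom whose bonds change. On the left-hand side the group stands on the aldehyde carbon, beside O8. On the right-hand side it stands on that same carbon, C3, now bonded to both O8 and C2.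

Two reaction energies within 1.0 kcal/mol of each other are too close to call; otherwise the more negative one is named as the lower; what is compared throughout is the electronic reaction energy in the gas phase; either member's reaction energy is a difference between the separate, relaxed molecules of the two sides: right-hand side less left-hand side; at neither level is a structure relaxed again: reactants and products stand as optimised at B3LYP-D3(BJ)/def2-SVP. At B3LYP-D3(BJ)/def2-SVP the hydrogen member shows a reaction energy of -36.2 kcal/mol, the methyl member one of -31.1 kcal/mol; the hydrogen member's reaction energy is the lower of the two, by 5.1 kcal/mol. At ωB97M-V/def2-TZVP, -34.5 kcal/mol is computed as the reaction energy of the hydrogen member, -29.5 kcal/mol as that of the methyl member; the difference comes to 5.0 kcal/mol, and the lower value belongs to the hydrogen member. On paper, the methyl member's reaction forwards and the hydrogen member's backwards add up to an exchange, whose energy is the methyl member's reaction energy less the hydrogen member's. From B3LYP-D3(BJ)/def2-SVP to ωB97M-V/def2-TZVP, +1.7 kcal/mol is the shift of the hydrogen member's reaction energy and +1.6 kcal/mol that of the methyl member's; the difference between the two changes by 0.1 kcal/mol, from +5.1 kcal/mol to +5.0 kcal/mol. The count for this class covers 43 pairs built from 38 reactions: 0.3 kcal/mol is the median size of a difference's change, 1.4 kcal/mol that of a reaction energy's shift; in eight pairs out of ten the change is 0.8 kcal/mol or less; for the 29 pairs that can be ranked at B3LYP-D3(BJ)/def2-SVP, the ranking at ωB97M-V/def2-TZVP is the same in 27, reversed in none and too close to call in 2; this pair is one of the pairs counted for the class. For one more pair from the class, take the difference as it stands at B3LYP-D3(BJ)/def2-SVP and use that value at ωB97M-V/def2-TZVP: eight pairs out of ten stay within 0.8 kcal/mol; in 27 of the 29 ranked pairs the lower member stays the same; single reaction energies are shifted at least twice as much, 1.4 kcal/mol against 0.3 kcal/mol in the median; the counts compare one setting with the other and give no verdict on either level. This pair's own difference changes by 0.1 kcal/mol between the two settings, within the rule's 0.8 kcal/mol; the ranking is the same both times: the hydrogen member lies lower at B3LYP-D3(BJ)/def2-SVP and at ωB97M-V/def2-TZVP.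

How often such an estimate holds was counted on some computed cases of the class; for further cases it may hold less often.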